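A: In `O=[C:5]([N:3]=[N+:2]=[N-:9])[C:4]1(c2cccnc2)CC1>>[N:9]#[N:2].O=[C:5]=[N:3][C:4]1(c2cccnc2)CC1`, C4-N3 has to form, and C4-C5 and N3-N2 have to break.

B: The step drawn here, read from left to right, is a Curtius rearrangement.

A: C4 belongs to the three-membered ring and carries the pyridine ring. It leaves C5 for N3, C5-N3 rises to a double bond, N2-N9 rises to a triple bond, and N2 departs with N9 as dinitrogen.

B: How high is the saddle point of this step? Which kind of energy is being quoted, and from which zero is it counted?

A: Start with the convention: energies are given in electronic energy at ωB97M-V/def2-TZVP//B3LYP-D3(BJ)/def2-SVP in the gas phase, unless something else is named, and a barrier is counted from the reactant at its lowest located minimum. On that footing the step has a 30.4 kcal/mol barrier in electronic energy above the reactant at its lowest located minimum at ωB97M-V/def2-TZVP//B3LYP-D3(BJ)/def2-SVP in the gas phase.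

B: What does zero-point energy do to it?

A: The calculation now shows a 27.4 kcal/mol barrier in electronic energy with zero-point energy above the reactant at its lowest located minimum at ωB97M-V/def2-TZVP//B3LYP-D3(BJ)/def2-SVP in the gas phase.

B: And enthalpy?

A: That kind of energy brings a 27.9 kcal/mol barrier in enthalpy above the reactant at its lowest located minimum at ωB97M-V/def2-TZVP//B3LYP-D3(BJ)/def2-SVP in the gas phase.

B: Free energy?

A: The harmonic treatment yields a 26.9 kcal/mol barrier in free energy (harmonic, 1 atm) above the reactant at its lowest located minimum at ωB97M-V/def2-TZVP//B3LYP-D3(BJ)/def2-SVP in the gas phase.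

B: What does the treatment of low modes after Grimme do?

A: It places each vibration's entropy between that of a harmonic oscillator and that of a free rotor, the softer the vibration, the closer to the rotor, and it leaves zero-point energy and enthalpy harmonic. The step then carries a 27.0 kcal/mol barrier in free energy (low modes after Grimme, 1 atm) above the reactant at its lowest located minimum at ωB97M-V/def2-TZVP//B3LYP-D3(BJ)/def2-SVP in the gas phase.

B: And the standard state?

A: The harmonic count becomes a 26.9 kcal/mol barrier in free energy (harmonic, 1 M) above the reactant at its lowest located minimum at ωB97M-V/def2-TZVP//B3LYP-D3(BJ)/def2-SVP in the gas phase. The count with treated low modes becomes a 27.0 kcal/mol barrier in free energy (low modes after Grimme, 1 M) above the reactant at its lowest located minimum at ωB97M-V/def2-TZVP//B3LYP-D3(BJ)/def2-SVP in the gas phase.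

B: How does the climb look at the level of the geometry?

A: There, going from electronic energy to free energy (harmonic, 1 atm) at B3LYP-D3(BJ)/def2-SVP in the gas phase lowers the barrier, counted from the reactant at its lowest located minimum, by 3.5 kcal/mol. Beside it, going from electronic energy to free energy (low modes after Grimme, 1 atm) at B3LYP-D3(BJ)/def2-SVP in the gas phase lowers the barrier, counted from the reactant at its lowest located minimum, by 3.4 kcal/mol.

B: Has the path a second starting point?

A: It has: the saddle point also carries a 29.4 kcal/mol barrier in electronic energy above the minimum at the reactant end of the path at ωB97M-V/def2-TZVP//B3LYP-D3(BJ)/def2-SVP in the gas phase.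

B: Where does the step lead?

A: The step has a reaction energy in electronic energy between the minima at the two ends of the path at ωB97M-V/def2-TZVP//B3LYP-D3(BJ)/def2-SVP in the gas phase that comes to -52.8 kcal/mol.

B: The same path shows a reaction energy in electronic energy between the minima at the two ends of the path at B3LYP-D3(BJ)/def2-SVP in the gas phase that comes to -44.9 kcal/mol.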